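`Br[C:9]([CH:6]=[CH2:4])=[CH2:3].FC(F)(F)[CH:7]=[O:1]`

Start with the bonds, because that is all you have in front of you. Two bonds must be made: C4-C7 forms and C3-O1 forms. None of the drawn bonds is given up entirely. C4-C6 drops to a single bond, C9-C3 drops to a single bond, and so does the carbonyl bond C7-O1, while C6-C9 rises to a double bond.

Who brings what? The diene `[CH2:4]=[CH:6][C:9](=[CH2:3])Br` carries bromine on C9 and offers its two methylene ends, C4 and C3. The aldehyde `[O:1]=[CH:7]C(F)(F)F` carries a trifluoromethyl group on C7 and offers C7 and O1. With labels, the whole step is `Br[C:9]([CH:6]=[CH2:4])=[CH2:3].FC(F)(F)[CH:7]=[O:1]>>FC(F)(F)[C@@H:7]1[CH2:4][CH:6]=[C:9](Br)[CH2:3][O:1]1`. The product `FC(F)(F)[C@@H]1CC=C(Br)CO1` holds a ring with one oxygen atom in it. At the saddle point the reacting atoms form a ring of six atoms, and its shape is exo.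

Now the questions you cannot settle by looking. How high is the barrier? How much does the answer depend on the level you ask? Saddle point and minima were optimised once, and every other level is a single point on those structures. You need a convention before any energy: barriers are counted from the separated molecules; unless something else is named they are given in electronic energy, in the gas phase, at B3LYP-D3(BJ)/def2-SVP.

The starting figure is a 13.5 kcal/mol barrier in electronic energy above the separated molecules at B3LYP-D3(BJ)/def2-SVP in the gas phase. What do the other levels say? Take them by name, one after another. For the next one you find a 15.2 kcal/mol barrier in electronic energy above the separated molecules at M06-2X/6-31G(d)//B3LYP-D3(BJ)/def2-SVP in the gas phase. Keeping that name and changing the basis set, you get a 19.5 kcal/mol barrier in electronic energy above the separated molecules at M06-2X/def2-TZVP//B3LYP-D3(BJ)/def2-SVP in the gas phase. Then comes a 12.1 kcal/mol barrier in electronic energy above the separated molecules at PBE0-D3(BJ)/def2-SVP//B3LYP-D3(BJ)/def2-SVP in the gas phase. Its partner is a 15.1 kcal/mol barrier in electronic energy above the separated molecules at PBE0-D3(BJ)/def2-TZVP//B3LYP-D3(BJ)/def2-SVP in the gas phase. The list of barriers closes with a 17.3 kcal/mol barrier in electronic energy above the separated molecules at ωB97X-D/def2-SVP//B3LYP-D3(BJ)/def2-SVP in the gas phase.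

What about the energy of the step as a whole? At the geometry's own level the calculation finds a reaction energy of -36.5 kcal/mol in electronic energy between the separate, relaxed molecules of the two sides at B3LYP-D3(BJ)/def2-SVP in the gas phase. In the same order as above, you meet a reaction energy of -43.5 kcal/mol in electronic energy between the separate, relaxed molecules of the two sides at M06-2X/6-31G(d)//B3LYP-D3(BJ)/def2-SVP in the gas phase. Next is a reaction energy of -37.6 kcal/mol in electronic energy between the separate, relaxed molecules of the two sides at M06-2X/def2-TZVP//B3LYP-D3(BJ)/def2-SVP in the gas phase. After that you have a reaction energy of -45.4 kcal/mol in electronic energy between the separate, relaxed molecules of the two sides at PBE0-D3(BJ)/def2-SVP//B3LYP-D3(BJ)/def2-SVP in the gas phase, then a reaction energy of -39.6 kcal/mol in electronic energy between the separate, relaxed molecules of the two sides at PBE0-D3(BJ)/def2-TZVP//B3LYP-D3(BJ)/def2-SVP in the gas phase. The remaining entry is a reaction energy of -42.3 kcal/mol in electronic energy between the separate, relaxed molecules of the two sides at ωB97X-D/def2-SVP//B3LYP-D3(BJ)/def2-SVP in the gas phase.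

Now set each barrier against the starting figure, same order again. In electronic energy in the gas phase, the change from B3LYP-D3(BJ)/def2-SVP to M06-2X/6-31G(d)//B3LYP-D3(BJ)/def2-SVP raises the barrier, counted from the separated molecules, by 1.7 kcal/mol. In electronic energy in the gas phase, the change from B3LYP-D3(BJ)/def2-SVP to M06-2X/def2-TZVP//B3LYP-D3(BJ)/def2-SVP raises the barrier, counted from the separated molecules, by 6.0 kcal/mol. In electronic energy in the gas phase, the change from B3LYP-D3(BJ)/def2-SVP to PBE0-D3(BJ)/def2-SVP//B3LYP-D3(BJ)/def2-SVP lowers the barrier, counted from the separated molecules, by 1.5 kcal/mol. In electronic energy in the gas phase, the change from B3LYP-D3(BJ)/def2-SVP to PBE0-D3(BJ)/def2-TZVP//B3LYP-D3(BJ)/def2-SVP raises the barrier, counted from the separated molecules, by 1.6 kcal/mol. In electronic energy in the gas phase, the change from B3LYP-D3(BJ)/def2-SVP to ωB97X-D/def2-SVP//B3LYP-D3(BJ)/def2-SVP raises the barrier, counted from the separated molecules, by 3.7 kcal/mol.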